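Begin with the ring in which the bonds change: which atoms stand in it? The step as drawn is `C[Si](C)(C)[C:9]([CH:8]=[CH2:1])=[CH2:3].N#C/[CH:4]=[CH:5]/Cl>>C[Si](C)(C)[C:9]1=[CH:8][CH2:1][C@H:4](C#N)[C@@H:5](Cl)[CH2:3]1`. At the saddle point the reacting atoms form a ring of six: C1, C8, C9, C3, C5 and C4. In the drawing, C9 carries the trimethylsilyl group, C4 the cyano group and C5 the chlorine. What must change? Two bonds form, C1-C4 and C3-C5. C1-C8 drops to a single bond, C9-C3 drops to a single bond, C4-C5 drops to a single bond, and C8-C9 rises to a double bond. The step drawn here, read from left to right, is a Diels-Alder reaction. The transition state is endo, with the cyano group as the reference.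

The saddle point and the minima on both sides were optimised at B3LYP-D3(BJ)/def2-SVP in gas phase, and every other level named below is a single point on those structures. Two things have to be known before any barrier is trusted as a figure for this step. How high is it at the level of the optimisation? And how far does that figure differ at the other levels?

Unless something else is named, barriers are counted from the separated molecules and given in electronic energy, in the gas phase, at B3LYP-D3(BJ)/def2-SVP. The starting figure is a 9.9 kcal/mol barrier at B3LYP-D3(BJ)/def2-SVP in the gas phase, in electronic energy, above the separated molecules. One single point gives a 9.6 kcal/mol barrier at B3LYP-D3(BJ)/6-31G(d)//B3LYP-D3(BJ)/def2-SVP in the gas phase, in electronic energy, above the separated molecules. A further one brings a 14.0 kcal/mol barrier at B3LYP-D3(BJ)/def2-TZVP//B3LYP-D3(BJ)/def2-SVP in the gas phase, in electronic energy, above the separated molecules. The third stands at an 11.6 kcal/mol barrier at PBE0-D3(BJ)/def2-TZVP//B3LYP-D3(BJ)/def2-SVP in the gas phase, in electronic energy, above the separated molecules. The last in the series yields a 14.6 kcal/mol barrier at ωB97X-D/def2-SVP//B3LYP-D3(BJ)/def2-SVP in the gas phase, in electronic energy, above the separated molecules.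

The other end of the path deserves the same scrutiny: how much energy separates the two starting molecules from the ring product `C[Si](C)(C)C1=CC[C@H](C#N)[C@@H](Cl)C1`? The optimisation level assigns the step a -50.1 kcal/mol reaction energy at B3LYP-D3(BJ)/def2-SVP in the gas phase, in electronic energy, between the separate, relaxed molecules of the two sides. Next comes a -50.4 kcal/mol reaction energy at B3LYP-D3(BJ)/6-31G(d)//B3LYP-D3(BJ)/def2-SVP in the gas phase, in electronic energy, between the separate, relaxed molecules of the two sides. The calculation then has a -43.0 kcal/mol reaction energy at B3LYP-D3(BJ)/def2-TZVP//B3LYP-D3(BJ)/def2-SVP in the gas phase, in electronic energy, between the separate, relaxed molecules of the two sides. After that stands a -54.0 kcal/mol reaction energy at PBE0-D3(BJ)/def2-TZVP//B3LYP-D3(BJ)/def2-SVP in the gas phase, in electronic energy, between the separate, relaxed molecules of the two sides. The series closes with a -57.5 kcal/mol reaction energy at ωB97X-D/def2-SVP//B3LYP-D3(BJ)/def2-SVP in the gas phase, in electronic energy, between the separate, relaxed molecules of the two sides.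

A sceptic still wants the barriers set against their starting figure, one level at a time, in the same order. Here is the opening case: with B3LYP-D3(BJ)/def2-SVP as the reference, B3LYP-D3(BJ)/6-31G(d)//B3LYP-D3(BJ)/def2-SVP moves the barrier, counted from the separated molecules, by no more than 0.3 kcal/mol, in electronic energy in the gas phase: the two values count as about the same. For the next level, with B3LYP-D3(BJ)/def2-SVP as the reference, B3LYP-D3(BJ)/def2-TZVP//B3LYP-D3(BJ)/def2-SVP gives a barrier, counted from the separated molecules, that is 4.1 kcal/mol higher, in electronic energy in the gas phase. The third case reads in the same form: with B3LYP-D3(BJ)/def2-SVP as the reference, PBE0-D3(BJ)/def2-TZVP//B3LYP-D3(BJ)/def2-SVP gives a barrier, counted from the separated molecules, that is 1.7 kcal/mol higher, in electronic energy in the gas phase. For the remaining level, with B3LYP-D3(BJ)/def2-SVP as the reference, ωB97X-D/def2-SVP//B3LYP-D3(BJ)/def2-SVP gives a barrier, counted from the separated molecules, that is 4.7 kcal/mol higher, in electronic energy in the gas phase.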